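`CCC[CH2:1][CH2:4][O:5][CH:6]=[O:7]`

The new bond H1-O7 has to form, while H1-C1 and C4-O5 have to break, in the reaction as drawn: `CCC[CH2:1][CH2:4][O:5][CH:6]=[O:7]>>CCC[CH:1]=[CH2:4].[O:5]=[CH:6][OH:7]`. The step drawn here, read from left to right, is an ester pyrolysis (syn elimination of an acid from a carboxylic or carbonic ester).

The reactant, `CCC[CH2:1][CH2:4][O:5][CH:6]=[O:7]`, is pentyl formate, an unbranched chain of five carbons with the ester oxygen O5 on its end carbon, C4. O5 joins C4 to the formyl carbon C6, and C6 carries the carbonyl oxygen O7 and one hydrogen. C4 is a methylene carbon: it bears two hydrogens and is bonded to C1 and O5. C1, its neighbour along the chain, is a methylene carbon too. One of its two hydrogens is H1, the other stays in place, and its remaining bond leads to a propyl chain. The molecule has no ring, no branch and no formal charge.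

Two bonds break and one forms. H1 is lost from carbon as H1-C1 breaks, and the new bond H1-O7 forms at the carbonyl oxygen. C4-O5 breaks, and this parts the chain from the acid fragment. At the saddle point the reacting atoms form a ring of six atoms: C1, C4, O5, C6, O7 and H1. C1-C4 rises to a double bond. O5-C6 rises to a double bond, and C6-O7 drops to a single bond. The products are `[CH2:4]=[CH:1]CCC`, pentene, whose new double bond stands at the end of the chain, and `[O:5]=[CH:6][OH:7]`, formic acid, in which O5 is now the carbonyl oxygen and O7 bears the former H1.

Geometries from B3LYP-D3(BJ)/def2-SVP; on them electronic energies in the gas phase, barriers from the reactant at its lowest located minimum. The barrier of this step: 50.2 kcal/mol at B3LYP/def2-SVP; 49.2 kcal/mol at B3LYP-D3(BJ)/def2-SVP; the move, -1.0 kcal/mol. That move has a median of -0.2 kcal/mol in its class (202 steps computed alike) and runs from -1.0 kcal/mol to +0.7 kcal/mol in eight of ten: this step lies at the lower edge of that span. Between B3LYP/def2-SVP and B3LYP-D3(BJ)/def2-SVP the class's median move is small, -0.2 kcal/mol: on a next step of this class computed alike it is the allowance that counts: 0.9 kcal/mol around the barrier at B3LYP/def2-SVP with the median added, as in eight of ten or more of these steps. For this step too the sum came within the allowance: 50.0 kcal/mol, 0.8 kcal/mol from its barrier at B3LYP-D3(BJ)/def2-SVP; with nothing added the two barriers lie 1.0 kcal/mol apart; this step is itself among the 202 steps counted.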